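On seeing `O=[N+]([O-])c1cccc([N:1]=[N+:5]=[N-:4])c1.C[C:3]#[C:7]c1ccoc1>>C[c:3]1[n:1](-c2cccc([N+](=O)[O-])c2)[n:5][n:4][c:7]1-c1ccoc1`, the forecaster reasoned that two new carbon-nitrogen sigma bonds should make the step release a great deal of energy. A step of that kind was thought to reach its transition state early, with both forming bonds still long.

The step drawn here, read from left to right, is a 1,3-dipolar cycloaddition of an azide to an alkyne.

Partner A is `[N-:4]=[N+:5]=[N:1]c1cccc([N+](=O)[O-])c1`, which bears N1, N4 and N5, and partner B is `C[C:3]#[C:7]c1ccoc1`, which bears C3 and C7. In partner A, N1 carries the benzene ring with the nitro group, N5 stands in the middle of the nitrogen chain and N4 is the end of that chain. In partner B, C3 carries the methyl group and C7 carries the furan ring. N1-C3 and N4-C7 are the new bonds, and they close a five-membered ring.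

Which of the two new bonds should be the shorter at the transition state? The forecaster reasoned that the nitro group would make the azide a better acceptor. It reasoned that the furan ring would raise the occupied orbitals of the alkyne. The main flow of electrons should then run from the alkyne to the azide. The forecaster thought that N4 would have the large coefficient on the azide side, and that C7 would be the polarized end of the alkyne, though the choice of C7 was probably mistaken, as the furan ring should put the larger HOMO coefficient on C3. On the forecaster's premise, N4-C7 should be the shorter of the two forming bonds, and N1-C3 should be the longer. The forecaster judged that an alkyne with a substituent on both ends would be a sluggish partner. It reasoned from this to a figure for the barrier above the complex.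

What sort of point on the path is the saddle? The path runs in one stage. The structure found at the top has a single imaginary frequency of 344i cm-1. At that point the reacting atoms form a ring of five atoms. In the motion of that mode, N1-C3 makes up 28% of the stretching of the two forming bonds in the imaginary mode, and N4-C7 makes up 72% of the stretching of the two forming bonds in the imaginary mode.

How long are the forming bonds at this saddle point? The optimised structure has N1-C3 at 2.31 Å at the transition state. The forecast of 2.30 Å for N1-C3 proved 0.01 Å too short, which counts as a hit. The other forming bond comes out with N4-C7 at 2.11 Å. The forecast of 2.15 Å for N4-C7 proved 0.04 Å too long, which counts as a hit. The finished ring then has N1-C3 at 1.37 Å at the product end of the path and N4-C7 at 1.37 Å.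

How far have the bonds travelled by the saddle point? In this account, by bond order is meant the Wiberg bond order in the IAO basis, by charge the IAO charge, at B3LYP-D3(BJ)/def2-SVP. The two new bonds stand at a bond order of 0.23 for N1-C3 at the transition state and a bond order of 0.32 for N4-C7. The three bonds of the azide chain and the alkyne stand at a bond order of 1.40 for N1-N5, a bond order of 2.11 for N5-N4 and a bond order of 2.39 for C3-C7. Measured against the whole path, N1-C3 has made 19% of its change in bond order, and N4-C7 has made 25% of its change in bond order. The two forming bonds have made 22% of their change in bond order on average. The calculation also assigns a synchronicity of 0.86 at the transition state. As to the look of the transition state, the blind forecast that the transition state would be early holds: this is an early transition state.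

Which pair of frontier orbitals lies closest across the two molecules? On the azide side the calculation has the HOMO of partner A at -7.0 eV at B3LYP-D3(BJ)/def2-SVP and the LUMO of partner A at -2.8 eV at B3LYP-D3(BJ)/def2-SVP. On the alkyne side stand the HOMO of partner B at -6.1 eV at B3LYP-D3(BJ)/def2-SVP and the LUMO of partner B at -0.3 eV at B3LYP-D3(BJ)/def2-SVP. Across the two molecules, the gap from the HOMO of partner A to the LUMO of partner B at B3LYP-D3(BJ)/def2-SVP, 6.8 eV, is larger than the gap from the HOMO of partner B to the LUMO of partner A at B3LYP-D3(BJ)/def2-SVP, 3.3 eV.

What does it cost to bring both molecules into their shapes at the saddle point? In what follows, energies are given in electronic energy at ωB97M-V/def2-TZVP//B3LYP-D3(BJ)/def2-SVP in the gas phase and a barrier is counted from the complex of the two partners, unless something else is named. The electronic distortion energy of partner A at B3LYP-D3(BJ)/def2-SVP in the gas phase, 19.0 kcal/mol, is larger than that of partner B, 11.6 kcal/mol. Set against this stands an electronic interaction energy of -15.8 kcal/mol between the two distorted partners at the transition state at B3LYP-D3(BJ)/def2-SVP in the gas phase.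

How much energy does the whole step release, and how high is the climb? Between the two ends stands a reaction energy of -61.1 kcal/mol at ωB97M-V/def2-TZVP//B3LYP-D3(BJ)/def2-SVP in the gas phase, in electronic energy, between the minima at the two ends of the path. For the climb itself, the barrier in electronic energy above the complex of the two partners in the gas phase, always with the saddle point and the minima on both sides as optimised at B3LYP-D3(BJ)/def2-SVP, comes to 26.7 kcal/mol at B3LYP-D3(BJ)/def2-SVP, 27.5 kcal/mol at B3LYP-D3(BJ)/def2-TZVP, 32.4 kcal/mol at M06-2X/6-311+G(d,p), 31.2 kcal/mol at ωB97X-D/def2-TZVP and 30.2 kcal/mol at ωB97M-V/def2-TZVP. The blind forecast of 24.0 kcal/mol for the barrier in electronic energy above the complex of the two partners at ωB97M-V/def2-TZVP//B3LYP-D3(BJ)/def2-SVP in the gas phase proved 6.2 kcal/mol too low.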